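Which bonds have to be made and broken in this step, `C1CC1[c:6]1[c:13]([O:8][CH2:2][CH:4]=[CH2:11])[cH:9][cH:1][cH:12][cH:10]1>>C1CC1[C@:6]1([CH2:11][CH:4]=[CH2:2])[C:13](=[O:8])[CH:9]=[CH:1][CH:12]=[CH:10]1`?

C6-C11 has to be made, and O8-C2 has to be broken. As drawn, from left to right, this step is a Claisen-type [3,3]-sigmatropic rearrangement of an allyl vinyl or allyl aryl ether, sulfide or amine.

The reactant is a benzene ring in which C13 carries O8 and the neighbouring ring atom C6 carries a cyclopropyl group. From O8 runs an allyl chain: the methylene carbon C2, then C4, then the terminal carbon C11, with a double bond between C4 and C11. The product is a cyclohexadienone. C13-O8 rises to a double bond, which makes C13 a ketone carbon. In the chain, C4-C11 drops to a single bond and C2-C4 rises to a double bond, so the allyl group is now attached through C11 and C2 is its terminal methylene. In the six-membered ring, C6-C13 drops to a single bond, as do C10-C6, C13-C9 and C1-C12. C9-C1 rises to a double bond, and C12-C10 rises to a double bond. C6 now holds four different carbon groups, the cyclopropyl group, the allyl group, C13 and C10, and it is drawn as a stereocentre with one configuration.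

Every structure stays as optimised in the gas phase; a solvent model changes the energy alone; a barrier is counted from the reactant at its lowest located minimum; the barriers told here are electronic energies, all at B3LYP-D3(BJ)/def2-SVP. For this step a barrier of 33.2 kcal/mol in the gas phase stands beside one of 32.4 kcal/mol in a conductor-like polarizable continuum model of toluene: a change of -0.8 kcal/mol. Among the steps counted for the class, 2,229 in all, the median shift of the barrier is -0.6 kcal/mol; eight of ten lie between -1.1 kcal/mol and -0.1 kcal/mol; this step, itself counted, lies within that span. Should a further step of the class come up, to get the barrier in the conductor-like model of toluene, take 0.6 kcal/mol off the one in the gas phase, the margin being 0.5 kcal/mol (so far does the span reach from its median); the margin is as wide as the shift scatters in the class and says nothing of a model's accuracy; more than half of the median shift is margin here (0.5 kcal/mol of 0.6 kcal/mol): the direction carries to a further step, the size much less so. Carried out on this step, the rule gives 33.2 kcal/mol less 0.6 kcal/mol, that is 32.6 kcal/mol; the barrier computed in the conductor-like model of toluene is 32.4 kcal/mol, so that 0.2 kcal/mol lies between the two, inside the margin; with nothing taken off the gap would be 0.8 kcal/mol.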